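The question is what exchanging a dimethylcarbamoyl group for a fluoro group does to the barrier and the transition state when an aldehyde adds across a diene.

The answer starts from the reaction as drawn, `C[C:4]([CH:8]=[CH2:2])=[CH2:1].CN(C)C(=O)C[CH:6]=[O:5]>>CN(C)C(=O)C[C@H:6]1[CH2:1][C:4](C)=[CH:8][CH2:2][O:5]1`. The diene `[CH2:2]=[CH:8][C:4](=[CH2:1])C` carries a methyl group on C4 and has C1 and C2 as its two ends. The aldehyde `CN(C)C(=O)C[CH:6]=[O:5]` has a dimethylamide group on the methylene next to C6, and the aldehyde `[O:5]=[CH:6]CF` has a fluorine on that methylene. Neither group stands on an atom that gains a bond; each is one carbon removed from C6. Two bonds form, C1-C6 and C2-O5, while C6-O5, C1-C4 and C2-C8 drop to single bonds and C4-C8 rises to a double bond. The product is a ring of six atoms with the substituted methylene on C6.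

From these structures the forecaster reasoned that the diene would push electron density toward the carbonyl. It reasoned that the barrier should drop when the aldehyde side lowers its acceptor orbital. The forecaster judged that both groups would act through the saturated carbon by induction alone. The forecaster thought that fluorine would be the stronger inductive acceptor, and it reasoned that the nitrogen lone pair would weaken the amide as an acceptor. The forecaster expected the fluoro member to have the lower barrier, and it guessed a size for the gap.

Unless the sentence names something else, read every energy as electronic energy at ωB97M-V/def2-TZVP on geometries from B3LYP-D3(BJ)/def2-SVP in the gas phase and every barrier as measured from the separated molecules. Each member's transition state is the endo one; the exo paths are not compared here. The blind forecast that the fluoro member would have the lower barrier holds: the barrier in electronic energy above the separated molecules at ωB97M-V/def2-TZVP//B3LYP-D3(BJ)/def2-SVP in the gas phase for the dimethylcarbamoyl member, 24.1 kcal/mol, is higher than that for the fluoro member, 20.8 kcal/mol. On the size of the gap, the blind forecast of 1.5 kcal/mol for the gap by which the fluoro member would lie below the other, both barriers taken in electronic energy above the separated molecules at ωB97M-V/def2-TZVP//B3LYP-D3(BJ)/def2-SVP in the gas phase, came out 1.8 kcal/mol too small, which counts as a hit. In the calculation, the barrier in electronic energy above the separated molecules at ωB97M-V/def2-TZVP//B3LYP-D3(BJ)/def2-SVP in the gas phase of the fluoro member lies 3.3 kcal/mol below that of the dimethylcarbamoyl member.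

Now the transition states. The bond orders are of Wiberg's kind, in the IAO basis and the charges are IAO charges, at B3LYP-D3(BJ)/def2-SVP. The changed group stands one carbon from C6. The bonds to ask about are C1-C6 and then C2-O5. For these two bonds and the atoms at their ends, the two members are about the same in the C1-C6 distance, the C2-O5 distance, the charge on C1, the charge on C2, the charge on C6 and the charge on O5, all at the transition state. Each member's own pair of bonds comes next. At the transition state of the dimethylcarbamoyl member, C1-C6 is further along than C2-O5, and C1-C6 is further along than C2-O5 at the transition state of the fluoro member. Placed along the whole path, the transition state of the dimethylcarbamoyl member is central, and the transition state of the fluoro member is early.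

At the end of the step, the reaction energy in electronic energy between the separate, relaxed molecules of the two sides at ωB97M-V/def2-TZVP//B3LYP-D3(BJ)/def2-SVP in the gas phase for the fluoro member, -30.6 kcal/mol, is lower than that for the dimethylcarbamoyl member, -29.0 kcal/mol. Last, the barrier in electronic energy above the separated molecules at B3LYP-D3(BJ)/def2-SVP in the gas phase for the dimethylcarbamoyl member, 18.4 kcal/mol, is higher than that for the fluoro member, 14.1 kcal/mol.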